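`C/[N+:1]([CH2-:8])=[CH:3]\[C:4](C)=O.COCC[C:5]#[CH:6]`

Bonds to make: C3-C6 and C8-C5, in `C/[N+:1]([CH2-:8])=[CH:3]\[C:4](C)=O.COCC[C:5]#[CH:6]>>COCC[C:5]1=[CH:6][C@H:3]([C:4](C)=O)[N:1](C)[CH2:8]1`. Neither bond is one that has to be paid for by a drawn bond breaking: none is marked as breaking at all. C8 is the methylene end on N1, which also bears a methyl group, and C3 carries the acetyl group. C6 is the terminal alkyne carbon, and C5 carries the methoxyethyl chain. The product has a five-membered ring of N1, C3, C6, C5 and C8, with C6-C5 drawn double there and triple in the alkyne, and N1-C3 drawn single in the ring and double in the ylide.

As drawn, from left to right, this step is a 1,3-dipolar cycloaddition of an azomethine ylide to an alkyne.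

What I want from this step is the height of its barrier, level by level. The saddle point and the minima on both sides were optimised at B3LYP-D3(BJ)/def2-SVP, in gas phase, and every other level is a single point on those geometries. What barrier does each level give on these structures? And how far does each one sit from the geometry's own level? Unless the sentence names something else, read every energy as electronic energy at B3LYP-D3(BJ)/def2-SVP in the gas phase and every barrier as measured from the separated molecules. The geometry's own level comes first, and the calculation finds a barrier of 4.6 kcal/mol at B3LYP-D3(BJ)/def2-SVP in the gas phase, in electronic energy, above the separated molecules.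

Now two single points with one functional and two basis sets, both lacking the dispersion term. One of them gives a barrier of 12.1 kcal/mol at B3LYP/6-31G(d)//B3LYP-D3(BJ)/def2-SVP in the gas phase, in electronic energy, above the separated molecules. Its partner gives a barrier of 13.3 kcal/mol at B3LYP/def2-SVP//B3LYP-D3(BJ)/def2-SVP in the gas phase, in electronic energy, above the separated molecules. Another functional with another basis set gives a barrier of 7.1 kcal/mol at M06-2X/6-311+G(d,p)//B3LYP-D3(BJ)/def2-SVP in the gas phase, in electronic energy, above the separated molecules. The remaining single point comes to a barrier of 7.9 kcal/mol at ωB97M-V/def2-TZVP//B3LYP-D3(BJ)/def2-SVP in the gas phase, in electronic energy, above the separated molecules.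

For the whole step, from the separate molecules to the product, the geometry's own level arrives at a reaction energy of -70.5 kcal/mol at B3LYP-D3(BJ)/def2-SVP in the gas phase, in electronic energy, between the separate, relaxed molecules of the two sides. The two single points with the first functional give a reaction energy of -63.9 kcal/mol at B3LYP/6-31G(d)//B3LYP-D3(BJ)/def2-SVP in the gas phase, in electronic energy, between the separate, relaxed molecules of the two sides and a reaction energy of -62.0 kcal/mol at B3LYP/def2-SVP//B3LYP-D3(BJ)/def2-SVP in the gas phase, in electronic energy, between the separate, relaxed molecules of the two sides. The next two give a reaction energy of -69.7 kcal/mol at M06-2X/6-311+G(d,p)//B3LYP-D3(BJ)/def2-SVP in the gas phase, in electronic energy, between the separate, relaxed molecules of the two sides and a reaction energy of -73.7 kcal/mol at ωB97M-V/def2-TZVP//B3LYP-D3(BJ)/def2-SVP in the gas phase, in electronic energy, between the separate, relaxed molecules of the two sides.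

Back to the barrier, and the distance of each single point from the geometry's own value, in the same order. Going from B3LYP-D3(BJ)/def2-SVP to B3LYP/6-31G(d)//B3LYP-D3(BJ)/def2-SVP, in electronic energy in the gas phase, raises the barrier, counted from the separated molecules, by 7.5 kcal/mol. Then the dispersion term by itself: at B3LYP-D3(BJ)/def2-SVP, in electronic energy, the D3(BJ) dispersion term lowers the barrier, counted from the separated molecules, by 8.7 kcal/mol. Going from B3LYP-D3(BJ)/def2-SVP to M06-2X/6-311+G(d,p)//B3LYP-D3(BJ)/def2-SVP, in electronic energy in the gas phase, raises the barrier, counted from the separated molecules, by 2.5 kcal/mol. For the remaining single point, going from B3LYP-D3(BJ)/def2-SVP to ωB97M-V/def2-TZVP//B3LYP-D3(BJ)/def2-SVP, in electronic energy in the gas phase, raises the barrier, counted from the separated molecules, by 3.3 kcal/mol.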